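The groups that sit on and next to the reacting atoms can be read off the reaction as drawn: `C/[N:7]=[N+:6](\C)[N-:1]C(=O)C(F)(F)F.C[C:3]#[C:5]C(F)(F)F>>C[N:7]1[N:6](C)[N:1](C(=O)C(F)(F)F)[C:5](C(F)(F)F)=[C:3]1C`. As drawn, from left to right, this step is a 1,3-dipolar cycloaddition of an azimine to an alkyne. The azimine is an open chain of three nitrogen atoms, running N7, N6, N1. N7 stands at one end of that chain, bears a methyl group and is drawn doubly bonded to N6. The middle atom, N6, bears a second methyl group and the positive formal charge. N1 stands at the other end and bears the negative formal charge and a trifluoroacetyl group, whose carbonyl carbon is attached directly to N1 and whose three fluorine atoms stand on the neighbouring carbon. The molecule as a whole is neutral. The alkyne has its triple bond between C3 and C5. C3 bears a methyl group, and C5 bears a trifluoromethyl group. The two ends of each molecule therefore carry different groups, and the drawing pairs them in one particular way: N7, with its methyl group, meets C3, with its methyl group, and N1, with its trifluoroacetyl group, meets C5, with its trifluoromethyl group. Two bonds form, N7-C3 and N1-C5. N7-N6 drops to a single bond. C3-C5, drawn triple in the alkyne, is drawn double in the product. The product is new in its five-membered ring of N7, N6, N1, C5 and C3, which holds three nitrogen atoms in a row, carries no formal charges, and keeps all five substituents on the atoms that bore them. The geometries come from B3LYP-D3(BJ)/def2-SVP; the barriers, electronic energies in the gas phase, count from the separated molecules. 7.0 kcal/mol at B3LYP-D3(BJ)/def2-SVP, 13.9 kcal/mol at B3LYP-D3(BJ)/def2-TZVP: this step's barrier moves by +6.9 kcal/mol between the two. Of its class 255 steps are computed alike: for them that move has a median of +5.2 kcal/mol, and eight of ten lie between +3.7 kcal/mol and +6.3 kcal/mol: this step lies over the upper end of that span. What to allow for on a next step of this class computed alike: 1.5 kcal/mol around the barrier at B3LYP-D3(BJ)/def2-SVP with the class's median added, as in eight of ten or more of these steps. On this step itself 7.0 kcal/mol with the median added gives 12.2 kcal/mol, 1.7 kcal/mol from the 13.9 kcal/mol at B3LYP-D3(BJ)/def2-TZVP: outside that allowance.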